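Start with what you can read off the drawing: `C/[CH:1]=[CH:2]/[CH:3]=[CH2:6].C/[N:5]=[CH:7]/C1OCCO1>>C[C@H:1]1[CH:2]=[CH:3][CH2:6][N:5](C)[C@H:7]1C1OCCO1`. The diene `[CH2:6]=[CH:3]/[CH:2]=[CH:1]/C` has a methyl group on C1 and a bare methylene end at C6. The imine has a methyl group on N5 and the 1,3-dioxolan-2-yl group on C7. Swap that group for ethyl and you have the second member, with the imine `CC/[CH:7]=[N:5]/C`; the diene stays as it is. Where does the change sit? It sits on C7 itself, an atom that gains a bond. C1-C7 and C6-N5 are the two new bonds, C1-C2, C3-C6 and C7-N5 drop to single bonds, and C2-C3 rises to a double bond.

What would you expect from the structures alone? One would expect the difference to come from what the group on C7 does electronically to the imine. The forecaster reasoned that the ethyl group would push density onto C7 and raise the imine's acceptor orbital. The forecaster reasoned that the two oxygens of the 1,3-dioxolan-2-yl group would drain density from C7 and lower that orbital. It expected a stronger stabilizing interaction with the diene in that member. The forecaster concluded that the 1,3-dioxolan-2-yl member would have the lower barrier, and it guessed the size of the gap as well.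

Energies are given in electronic energy at ωB97M-V/def2-TZVP//B3LYP-D3(BJ)/def2-SVP in the gas phase and a barrier is counted from the separated molecules, unless something else is named. The blind forecast that the 1,3-dioxolan-2-yl member would have the lower barrier holds: the barrier in electronic energy above the separated molecules at ωB97M-V/def2-TZVP//B3LYP-D3(BJ)/def2-SVP in the gas phase for the ethyl member, 28.2 kcal/mol, is higher than that for the 1,3-dioxolan-2-yl member, 26.4 kcal/mol. As for the size of that gap, the blind forecast of 2.5 kcal/mol for the gap by which the 1,3-dioxolan-2-yl member would lie below the other, both barriers taken in electronic energy above the separated molecules at ωB97M-V/def2-TZVP//B3LYP-D3(BJ)/def2-SVP in the gas phase, came out 0.7 kcal/mol too large, which counts as a hit. The barrier in electronic energy above the separated molecules at ωB97M-V/def2-TZVP//B3LYP-D3(BJ)/def2-SVP in the gas phase of the ethyl member lies 1.8 kcal/mol above that of the 1,3-dioxolan-2-yl member. You can set a second pair of barriers beside these: the barrier in electronic energy above the separated molecules at B3LYP-D3(BJ)/def2-SVP in the gas phase for the ethyl member, 22.4 kcal/mol, is higher than that for the 1,3-dioxolan-2-yl member, 18.9 kcal/mol.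

Where does each step end? The reaction energy in electronic energy between the separate, relaxed molecules of the two sides at ωB97M-V/def2-TZVP//B3LYP-D3(BJ)/def2-SVP in the gas phase for the ethyl member, -29.8 kcal/mol, is higher than that for the 1,3-dioxolan-2-yl member, -32.9 kcal/mol.

Now turn to the transition states, and keep one note in mind as you compare them: the bond orders are of Wiberg's kind, in the IAO basis, at B3LYP-D3(BJ)/def2-SVP. Where on the path do they sit? The transition state is central in both members. How do the two new bonds stand against each other? At the transition state of the 1,3-dioxolan-2-yl member, C1-C7 and C6-N5 are about equally far along, and the two members are about the same in the share of its change in bond order that C1-C7 has made and the share of its change in bond order that C6-N5 has made, all at the transition state.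

Now take the lengths one at a time. The group stands on C7. The bond to ask about next is C1-C7. C1-C7 at the transition state of the ethyl member, 2.21 Å, is longer than that bond at the transition state of the 1,3-dioxolan-2-yl member, 2.15 Å. And the bond at nitrogen, C6-N5? C6-N5 at the transition state of the 1,3-dioxolan-2-yl member, 2.11 Å, is longer than that bond at the transition state of the ethyl member, 2.04 Å.

Does the C1-C7 distance at the transition state go along with the barrier in this pair?

In this pair the lower barrier in electronic energy above the separated molecules at ωB97M-V/def2-TZVP//B3LYP-D3(BJ)/def2-SVP in the gas phase goes with the shorter C1-C7 distance at the transition state.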